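Student: How high is the barrier when the guanidine nitrogen closes an aziridine and the methoxy group shifts to the guanidine carbon, and how good was a forecast made from the structures alone?

Let us begin with what the forecaster had. It saw the reactant `C[O:4][CH2:3]C[N:6]=[C:9](N)N` and the product `C[O:4][C:9](N)(N)[N:6]1C[CH2:3]1`, the list of bonds that change, the level and the medium. It saw none of the numbers of the calculation.

The drawn structures say this much. In the reactant, O4 carries a methyl group and is bonded to the methylene carbon C3, and a second methylene carbon links C3 to N6. N6 is doubly bonded to C9, which also bears two amino groups. In the product, N6 sits in a ring of three atoms with the two methylene carbons, and O4 is bonded to C9. So C3-N6 forms, C9-O4 forms and C3-O4 breaks, while C9-N6 drops to a single bond. The four reacting atoms C3, O4, C9 and N6 make up a ring of four atoms at the transition state.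

Now the forecast. The forecaster reasoned that a methoxy group should be a poor leaving group from a saturated carbon when nothing activates it. It mistakenly thought that the lone pair on N6 would be spread over the guanidine unit, so that this nitrogen should be a reluctant nucleophile (in fact this imine lone pair lies outside the π system, and N6 is the guanidine's most nucleophilic nitrogen). It expected closure of a three-membered ring to be costly, and it expected the tight four-centre arrangement to give badly aligned orbitals. On the barrier, the forecaster concluded that all of this should make it high. The forecaster argued that the product would give up the conjugated double bond of the guanidine, so that the step should be uphill. From an uphill step it inferred that the transition state should be late. It therefore pictured a forming bond that would already be fairly short and a breaking bond that would be well stretched.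

Then the calculation, geometry first. The saddle point shows C3-N6 at 1.97 Å and C9-O4 at 2.18 Å and C3-O4 at 2.35 Å at the transition state. To judge how far each bond has come we need bond orders: charges are IAO charges and bond orders are Wiberg bond orders in the IAO basis, at B3LYP-D3(BJ)/def2-SVP on the data set's geometries. On the breaking bond, C3-O4 has made 69% of its change in bond order at the transition state. On the two forming bonds, C3-N6 has made 46% of its change in bond order, and C9-O4 has made 24% of its change in bond order. The calculation also gives C9-N6 with a bond order of 1.31. Over the whole set, on average the three forming and breaking bonds stand at 46% of their change in bond order.

For the energies a convention is needed: unless something else is named, an energy here is an electronic energy at B3LYP-D3/TZVP in the gas phase, and a barrier is counted from the reactant as the data set optimised it on its own. The energies are the RGD1 data set's own, at B3LYP-D3/TZVP; the set assigned the saddle point to this reaction with a trained classifier and reports no path followed from it at a DFT level; bond orders and charges are ours, at B3LYP-D3(BJ)/def2-SVP on the data set's geometries. The calculation gives an 86.5 kcal/mol barrier in electronic energy at B3LYP-D3/TZVP in the gas phase (above the reactant as the data set optimised it on its own). Between the two sides it gives a reaction energy of 30.0 kcal/mol in electronic energy at B3LYP-D3/TZVP in the gas phase (between the molecules of the two sides, each as the data set optimised it on its own). For the way back it gives a reverse barrier of 56.5 kcal/mol in electronic energy at B3LYP-D3/TZVP in the gas phase (above the product as the data set optimised it on its own).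

Now the verdicts, one guess at a time. On the height of the barrier, the blind forecast of 46.0 kcal/mol for the barrier in electronic energy at B3LYP-D3/TZVP in the gas phase (above the reactant as the data set optimised it on its own) came out 40.5 kcal/mol too low. On where the saddle point stands between the two sides, the blind forecast that the transition state would be late does not hold: the saddle point is central. On the forming bond of the aziridine, the blind forecast of 1.85 Å for C3-N6 at the transition state came out 0.12 Å too short, which counts as a hit. On the breaking bond to the methoxy oxygen, the forecast of 2.05 Å for C3-O4 came out 0.30 Å too short.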